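Let us begin with what the forecaster had in front of it: the two structures, the bonds that change, the level, the medium and the questions asked, and not one number from the calculation. We put the same thing on our whiteboard: `FC(F)[C:6]1=[CH:1][CH2:5][S:3][CH:4]=[CH:2]1>>FC(F)/[C:6]([CH:1]=[CH2:5])=[CH:2]/[CH:4]=[S:3]`.

Take the left side first. It is a six-membered ring holding one sulfur, S3, and that sulfur is joined to C4 and to the saturated ring carbon C5. The ring carries two double bonds, C1-C6 and C2-C4, and C6 bears the difluoromethyl group. On the right side the ring is gone. S3-C5 breaks, S3-C4 rises to a double bond, C5-C1 rises to a double bond and C6-C2 rises to a double bond, while C1-C6 drops to a single bond and C2-C4 drops to a single bond. We are left with a methylene end at C5 and a thiocarbonyl group at C4. As drawn, from left to right, this step is a six-electron ring opening of a 2H-thiopyran, in which the bond from sulfur to the saturated ring carbon breaks, to an open-chain thiocarbonyl compound with a cis middle double bond.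

Now we walk through the reasoning made from those drawings alone. The forecaster reasoned that sulfur made a poor pi bond. It concluded that the open thiocarbonyl form should lie above the ring in energy. The forecaster expected a late transition state because an uphill step should have a saddle point that resembles its product. At that point S3-C5 should be stretched well beyond a normal carbon-sulfur single bond. The forecaster judged that the difluoromethyl group would do little to lower the barrier. The forecaster argued that the barrier should sit above that of the oxygen analogue because sulfur would give a less favourable product. It guessed one value for that barrier and one for S3-C5 at the transition state.

We turn to the calculation and start with the bond that breaks. The optimised structures have S3-C5 measuring 1.84 Å at the reactant end of the path and S3-C5 measuring 2.60 Å at the transition state. The forecast of 2.35 Å for S3-C5 proved 0.25 Å too short.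

Next we go round the ring, and we need a yardstick for that: the bond orders are of Wiberg's kind, in the IAO basis and the charges are IAO charges, at B3LYP-D3(BJ)/def2-SVP. The transition state shows S3-C5 with a bond order of 0.32 at the transition state and S3-C4 with a bond order of 1.61. On the carbon chain we find C5-C1 with a bond order of 1.57 and C6-C2 with a bond order of 1.45. Beside them stand C1-C6 with a bond order of 1.29 and C2-C4 with a bond order of 1.33. Put as progress, S3-C5 stands at 74% of its change in bond order. The blind forecast that the transition state would be late holds: the saddle point is late.

The breaking bond has two ends to ask about. At the sulfur end we write down a charge of 0.19 e on S3 at the reactant end of the path and a charge of 0.00 e on S3 at the transition state. At the carbon end stand a charge of -0.32 e on C5 at the reactant end of the path and a charge of -0.21 e on C5 at the transition state.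

That leaves the energies, and we fix the convention for them now: what follows is electronic energy at ωB97M-V/def2-TZVP on geometries from B3LYP-D3(BJ)/def2-SVP in the gas phase, with each barrier counted from the reactant at its lowest located minimum, wherever nothing else is named. The step as a whole comes with a reaction energy of 21.4 kcal/mol between the reactant and the product, each at its lowest located minimum, in electronic energy at ωB97M-V/def2-TZVP//B3LYP-D3(BJ)/def2-SVP in the gas phase. Does a continuum medium touch the climb? The barrier, counted from the reactant at its lowest located minimum, moves by 0.4 kcal/mol on the way from the gas phase into the SMD (solvation model based on density) continuum model of acetonitrile, at B3LYP-D3(BJ)/def2-SVP, in electronic energy: the two values count as about the same. For the other medium on our list, the barrier, counted from the reactant at its lowest located minimum, moves by 0.0 kcal/mol on the way from the gas phase into the SMD (solvation model based on density) continuum model of toluene, at B3LYP-D3(BJ)/def2-SVP, in electronic energy: the two values count as about the same. The height of the climb comes last on our board. Level after level on the same structures (the saddle point and the minima on both sides, from B3LYP-D3(BJ)/def2-SVP), the barrier in electronic energy above the reactant at its lowest located minimum in the gas phase reads 25.8 kcal/mol at B3LYP-D3(BJ)/def2-SVP, 32.6 kcal/mol at M06-2X/def2-TZVP, 30.3 kcal/mol at PBE0-D3(BJ)/def2-SVP, 31.8 kcal/mol at ωB97X-D/def2-SVP and 33.4 kcal/mol at ωB97M-V/def2-TZVP. The blind forecast of 33.0 kcal/mol for the barrier in electronic energy above the reactant at its lowest located minimum at ωB97M-V/def2-TZVP//B3LYP-D3(BJ)/def2-SVP in the gas phase proved 0.4 kcal/mol too low, which counts as a hit.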